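`O[CH2:9][NH:1][CH:5]=[O:3]`

Four atoms make up the ring in which the bonds change at the saddle point: C9, N1, C5 and O3. In the reactant `O[CH2:9][NH:1][CH:5]=[O:3]` the hydroxymethyl carbon C9 hangs on the nitrogen N1, N1 is bonded to the formyl carbon C5, and C5 carries the carbonyl oxygen O3.

What has to happen to reach `[H]/[N:1]=[CH:5]/[O:3][CH2:9]O`? C9 changes its partner. C9-O3 forms and C9-N1 breaks. C5-N1 rises to a double bond, and C5-O3 drops to a single bond. The hydrogen on N1 and the hydroxyl group on C9 stay where they are. The whole step reads `O[CH2:9][NH:1][CH:5]=[O:3]>>[H]/[N:1]=[CH:5]/[O:3][CH2:9]O`.

Where do the geometries come from? The saddle point and the minima on both sides of it were optimised at B3LYP-D3(BJ)/def2-SVP in the gas phase. Every other level named below is a single point on those structures.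

How is the height of the saddle point counted? Throughout, barriers are counted from the minimum at the reactant end of the path; unless something else is named they are given in electronic energy, in the gas phase, at B3LYP-D3(BJ)/def2-SVP.

Two things are open. What does the dispersion term do to the barrier of this migration? And what does the change to the other level with its other basis set do to it?

The dispersion term comes first, and the calculation says that at B3LYP-D3(BJ)/def2-SVP, in electronic energy, the D3(BJ) dispersion term moves the barrier, counted from the minimum at the reactant end of the path, by 0.1 kcal/mol, which counts as about the same.

Next comes the change of level on the same structures: going from B3LYP-D3(BJ)/def2-SVP to M06-2X/def2-TZVP//B3LYP-D3(BJ)/def2-SVP, in electronic energy in the gas phase, raises the barrier, counted from the minimum at the reactant end of the path, by 5.1 kcal/mol.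

How high, then, is the barrier itself at each of the three levels? Here with the saddle point and the minima on both sides kept as optimised at B3LYP-D3(BJ)/def2-SVP, the barrier in electronic energy above the minimum at the reactant end of the path in the gas phase comes to 62.2 kcal/mol at B3LYP-D3(BJ)/def2-SVP, 62.3 kcal/mol at B3LYP/def2-SVP and 67.4 kcal/mol at M06-2X/def2-TZVP.

What remains is the energy of the product side against the reactant side. Where does the imidate product lie at the level of the geometries? The two minima give a reaction energy of 19.4 kcal/mol in electronic energy between the minima at the two ends of the path at B3LYP-D3(BJ)/def2-SVP in the gas phase.

And with the dispersion term left out? The same pair of minima yields a reaction energy of 18.9 kcal/mol in electronic energy between the minima at the two ends of the path at B3LYP/def2-SVP//B3LYP-D3(BJ)/def2-SVP in the gas phase.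

And at the third level? For this step the single points return a reaction energy of 16.6 kcal/mol in electronic energy between the minima at the two ends of the path at M06-2X/def2-TZVP//B3LYP-D3(BJ)/def2-SVP in the gas phase.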